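`C[C:6](=[O:1])[SiH2:7]c1ccccc1F`

The bonds to account for are Si7-O1, which forms, and Si7-C6, which breaks, in `C[C:6](=[O:1])[SiH2:7]c1ccccc1F>>C[C:6][O:1][SiH2:7]c1ccccc1F`. As drawn, from left to right, this step is a 1,2-shift of silicon from carbon to oxygen in an acylsilane. The reactant `C[C:6](=[O:1])[SiH2:7]c1ccccc1F` has C6 as its carbonyl carbon, with three neighbours: O1 by a double bond, and a methyl carbon and Si7 by single bonds. Si7 has four neighbours: C6, two hydrogens and one carbon of a benzene ring. Fluorine stands on the ring carbon next to the one bonded to Si7, the ortho position. O1 has C6 as its sole neighbour in the reactant. In the product `C[C:6][O:1][SiH2:7]c1ccccc1F`, Si7 has passed from C6 to O1, and O1 has two neighbours, C6 and Si7, each by a single bond. C6-O1 drops to a single bond. Both species are drawn neutral. C6 in the product is a carbene carbon, with the methyl carbon and O1 as its two neighbours. The level is B3LYP-D3(BJ)/def2-SVP throughout, and the kind of energy is electronic; nothing was optimised in a solvent model: the gas-phase geometries are kept, and the energy in such a model is computed on them as they are; every barrier is taken from the reactant at its lowest located minimum. From the gas phase to a conductor-like polarizable continuum model of acetonitrile this step's barrier goes from 37.7 kcal/mol to 38.0 kcal/mol; that makes a shift of +0.3 kcal/mol. Across the 105 steps counted in this class, the shift of the barrier has +1.0 kcal/mol as its median and +0.2 kcal/mol to +1.7 kcal/mol as the span of eight in ten; this step belongs to those counted and lies within that span. For a further step that belongs to this class, its barrier in the gas phase plus 1.0 kcal/mol stands for the one in the conductor-like model of acetonitrile, the margin being 0.8 kcal/mol, the span's greatest distance from the median; the margin is on the shift alone, not on how true the continuum model is; with 0.8 kcal/mol of margin on 1.0 kcal/mol, eight cases of ten share the sign of the shift, while its size runs from +0.2 kcal/mol to +1.7 kcal/mol. On the present step 37.7 kcal/mol plus 1.0 kcal/mol comes out at 38.7 kcal/mol; in the conductor-like model of acetonitrile the calculation finds 38.0 kcal/mol, a distance of 0.7 kcal/mol, inside the margin; the barrier in the gas phase, left as it is, lies 0.3 kcal/mol from the value computed in the conductor-like model of acetonitrile: nearer than the rule's estimate. B3LYP-D3(BJ)/def2-SVP puts this step's gas-phase barrier too high: on the same geometries ωB97M-V/def2-TZVP gives 30.3 kcal/mol.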